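`[CH:1]#[N+:5][S-:3].C[C:2](C)=[CH:4]c1ccncc1>>C[C:2]1(C)[CH:1]=[N:5][S:3][C@H:4]1c1ccncc1`

`[CH:1]#[N+:5][S-:3].CN(C)C(=O)[CH:4]=[C:2](C)C>>CN(C)C(=O)[C@@H:4]1[S:3][N:5]=[CH:1][C:2]1(C)C`

The two reactions shown share their class: either one, taken from left to right as drawn, is a 1,3-dipolar cycloaddition of a nitrile sulfide to an alkene.

The single change between the two structures is the group on C4: a 4-pyridyl group in the 4-pyridyl member, a dimethylcarbamoyl group in the dimethylcarbamoyl member. On the left-hand side of each reaction stand two molecules. One is the same in both members, the nitrile sulfide: C1 carries one hydrogen and a triple bond to N5, N5 has a positive formal charge, and S3, bonded to N5, has a negative one. The other is an alkene whose C2-C4 double bond has two methyl groups on C2, and on C4 one hydrogen and the changed group. On the right-hand side stands one molecule, with a five-membered ring. Two new bonds appear there, C1-C2 and S3-C4, and the ring closes through them. C2-C4 drops to a single bond, C1-N5 is drawn double in place of triple, and the formal charges on N5 and S3 are gone. The changed group sits directly on C4 on each side: on the alkene carbon at the left, and on the ring carbon bonded to S3 and C2 at the right, an atom whose bonds change in both members.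

Reaction energies are ranked with their signs, the more negative being the lower, and not ranked at 1.0 kcal/mol or less apart; neither the kind of energy nor the medium changes: each number is an electronic reaction energy in the gas phase; right-hand side less left-hand side, taken between the separate, relaxed molecules of the two sides: that is either member's reaction energy; the four numbers rest on the structures optimised at B3LYP-D3(BJ)/def2-SVP.

For the reaction energy at M06-2X/def2-TZVP the calculation returns -44.9 kcal/mol for the 4-pyridyl member and -44.2 kcal/mol for the dimethylcarbamoyl member; neither is named as the lower, since 0.7 kcal/mol is too close to call.

The 4-pyridyl member's reaction energy at ωB97M-V/def2-TZVP amounts to -50.9 kcal/mol, the dimethylcarbamoyl member's to -49.3 kcal/mol; the two differ by 1.6 kcal/mol, with the 4-pyridyl member the lower.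

Run the dimethylcarbamoyl member's reaction forwards and the 4-pyridyl member's backwards, on paper: the energy of that exchange is the dimethylcarbamoyl member's reaction energy less the 4-pyridyl member's.

From M06-2X/def2-TZVP to ωB97M-V/def2-TZVP, -6.0 kcal/mol is the shift of the 4-pyridyl member's reaction energy and -5.1 kcal/mol that of the dimethylcarbamoyl member's; the difference reads +0.7 kcal/mol at M06-2X/def2-TZVP and +1.6 kcal/mol at ωB97M-V/def2-TZVP and so changes by 0.9 kcal/mol.

From 638 reactions of this class 1,143 pairs were formed and counted: the median shift of a reaction energy is 6.0 kcal/mol in size, the median change of a difference 0.4 kcal/mol; eight in ten differences change by 0.8 kcal/mol or less; a lower member is named at M06-2X/def2-TZVP in 896 pairs; at ωB97M-V/def2-TZVP that member stays lower in 829, gives way in none, and the call is too close in 67; this pair is one of the pairs counted for the class.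

If a pair is a new one of this class, take the difference as it stands at M06-2X/def2-TZVP and use that value at ωB97M-V/def2-TZVP: eight pairs out of ten stay within 0.8 kcal/mol; the lower member stays the lower in 829 of 896 pairs that can be ranked; single reaction energies are shifted at least twice as much, 6.0 kcal/mol against 0.4 kcal/mol in the median; the 0.8 kcal/mol reflects how the differences scatter, not how accurate either level is.

This pair's own difference changes by 0.9 kcal/mol between the two settings, outside the rule's 0.8 kcal/mol; the call is too close at M06-2X/def2-TZVP; at ωB97M-V/def2-TZVP the lower reaction energy belongs to the 4-pyridyl member.

How often such an estimate holds was counted on some computed cases of the class; for further cases it may hold less often.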